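The forecaster had the drawn structures, the list of bonds that change, and the method to be used. It had no energy, no distance and no bond order from the calculation.

The starting material is the open chain `C/[C:7](N)=[N:1]\[C:3](N)=[CH:2]\C`. Four atoms matter: C7, N1, C3 and C2, joined in that sequence. C7 carries a methyl group and an amino group, C3 carries an amino group, and C2 carries a methyl group and one hydrogen. The product is `C[C:7]1(N)[N:1]=[C:3](N)[CH:2]1C`, a ring of four atoms. To get there, the two chain ends have to meet, and C7-C2 forms. C7-N1 drops to a single bond, C3-N1 rises to a double bond, and C3-C2 drops to a single bond. No bond is cut outright.

The forecaster reasoned that the amino groups on C7 and C3 stabilise the open chain through conjugation. It expected that stabilisation to go missing at C7 once that carbon becomes saturated in the ring. The forecaster thought the two methyl groups on neighbouring ring carbons would add a further penalty. It therefore expected the product to lie above the starting material, and it inferred that the transition state should look like the product. From there the forecaster concluded that the barrier should be high and that the new bond should already be fairly short at the top of the climb.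

Now to what the calculation gives for the geometry. At the saddle point the four reacting atoms form the ring, with C7-C2 measuring 2.14 Å at the transition state, and the closed ring has C7-C2 measuring 1.60 Å at the product end of the path. A word on definitions: bond orders are Wiberg bond orders in the IAO basis and charges are IAO charges, at B3LYP-D3(BJ)/def2-SVP. The calculation finds a C7-C2 bond order of 0.46 at the transition state, and C7-C2 has covered 48% of the way to its product bond order. Around the rest of the ring it gives a C3-C2 bond order of 1.20, a C3-N1 bond order of 1.47 and a C7-N1 bond order of 1.17. The chain ends can also be followed by their charges. The calculation puts -0.28 e on C2 at the reactant end of the path and 0.28 e on C7. At the saddle point it puts -0.31 e on C2 at the transition state and 0.30 e on C7. As for the course of the closure, the path runs in one stage.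

The next question is how high the climb is. For what comes next, energies are given in electronic energy at ωB97M-V/def2-TZVP//B3LYP-D3(BJ)/def2-SVP in the gas phase, unless something else is named, and a barrier is counted from the minimum at the reactant end of the path. The calculation gives a 30.6 kcal/mol barrier in electronic energy above the minimum at the reactant end of the path at ωB97M-V/def2-TZVP//B3LYP-D3(BJ)/def2-SVP in the gas phase. For the ring against the open chain it gives a reaction energy of 7.0 kcal/mol in electronic energy between the minima at the two ends of the path at ωB97M-V/def2-TZVP//B3LYP-D3(BJ)/def2-SVP in the gas phase.

That leaves the three guesses, taken one at a time. On the height of the climb, the blind forecast of 45.0 kcal/mol for the barrier in electronic energy above the minimum at the reactant end of the path at ωB97M-V/def2-TZVP//B3LYP-D3(BJ)/def2-SVP in the gas phase came out 14.4 kcal/mol too high. On the place of the saddle point along the path, the blind forecast that the transition state would be late does not hold: the saddle point is central. On the distance between the chain ends, the blind forecast of 2.10 Å for C7-C2 at the transition state came out 0.04 Å too short, which counts as a hit.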